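`COc1cccc([C:3]2=[CH:9][C@H:2](C)[S:6](=O)(=O)[CH2:7]2)c1`

The bonds to sort out in this step are C2-S6, C7-S6, C2-C9, C3-C7 and C9-C3: `COc1cccc([C:3]2=[CH:9][C@H:2](C)[S:6](=O)(=O)[CH2:7]2)c1>>COc1cccc([C:3](/[CH:9]=[CH:2]\C)=[CH2:7])c1.O=[S:6]=O`. The step drawn here, read from left to right, is a cheletropic loss of sulfur dioxide from a 3-sulfolene to a diene.

The reactant `COc1cccc([C:3]2=[CH:9][C@H:2](C)[S:6](=O)(=O)[CH2:7]2)c1` is a single molecule built on a five-membered ring, and that ring runs C3, C9, C2, S6, C7 and back to C3. S6 is the sulfone sulfur: it carries two oxygens, each drawn with a double bond, and its two ring bonds go to carbon, one to C2 and one to C7. C3 and C9 are the two ring carbons joined by the drawn double bond. C3 carries the aryl group, a benzene ring with a methoxy group meta to the carbon bonded to C3. C9 bears one hydrogen. C2 is the stereocentre of the ring, drawn with one defined configuration, and it bears a methyl group and one hydrogen. C7 is a methylene carbon between S6 and C3.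

C2-S6 breaks and C7-S6 breaks, and S6 leaves with both its oxygens as `O=S=O`. The three carbon-carbon bonds that change all stand in the ring already. C2-C9 rises to a double bond, C3-C7 rises to a double bond, and C9-C3 drops to a single bond. What is new in the diene `[CH2:7]=[C:3](/[CH:9]=[CH:2]\C)c1cccc(OC)c1` is an open chain of four carbons with its double bonds at C3-C7 and C2-C9: C7 is a terminal methylene, C3 holds the aryl group, C9 and C2 each bear one hydrogen, and the methyl group on C2 is drawn cis to C3 across C2-C9.

Both barriers count from the reactant at its lowest located minimum, at B3LYP-D3(BJ)/def2-SVP in the gas phase, with geometries and harmonic frequencies of that level; in this class one molecule passes through the saddle point. Vibrations keep half a quantum each even at absolute zero: the zero-point energy; its change on the way to the saddle point goes into the barrier. A correction of -2.1 kcal/mol leads from 23.2 kcal/mol in electronic energy to 21.1 kcal/mol with zero-point energy. 488 reactions of the class are counted: their median correction is -2.0 kcal/mol, and four of five run from -2.2 kcal/mol to -1.7 kcal/mol. Among these reactions a correction of -2.0 kcal/mol brought the electronic barrier to the one with zero-point energy, within a margin of 0.3 kcal/mol, in at least four cases in five. Here: 21.2 kcal/mol with the median correction, 21.1 kcal/mol by the calculation: 0.1 kcal/mol apart, inside the margin. B3LYP-D3(BJ)/def2-SVP puts this step's electronic barrier too low: on the same geometries ωB97M-V/def2-TZVP gives 37.9 kcal/mol.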